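The forecaster saw only the drawn structures, the list of changing bonds and the setting of the calculation; it saw no computed length, bond order or energy. The reaction is `C=[CH:2][CH:6](C)[C:5](=[O:7])[N:3](C)O>>C[CH:6]=[C:5]=[O:7].C=[CH:2][N:3](C)O`. In the reactant `C=[CH:2][CH:6](C)[C:5](=[O:7])[N:3](C)O`, the vinyl carbon C2 is bonded to C6, which also carries a methyl group, and C6 is bonded to the carbonyl carbon C5. C5 bears O7 and the nitrogen N3, and N3 carries a methyl group and a hydroxyl group. On the product side stand two molecules, `C[CH:6]=[C:5]=[O:7]` and `C=[CH:2][N:3](C)O`. Setting the two sides next to each other, N3-C2 forms, C6-C2 breaks and N3-C5 breaks, while C6-C5 rises to a double bond. The reacting atoms C2, C6, C5 and N3 form a ring of four atoms at the transition state.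

The forecaster reasoned that a four-centre arrangement would give poor orbital overlap and should therefore cost a great deal of energy. It reasoned that two strong bonds would be given up, and that only one carbon-nitrogen bond and the new pi bond of the ketene would come back in return. The forecaster thought that some features should soften the barrier. In the forecaster's view the pi system of the migrating carbon could accept the nitrogen lone pair. The hydroxyl group on nitrogen was thought to make that nitrogen a readier nucleophile, and the methyl group on C6 was expected to stabilise the developing ketene. Even with these helps, the barrier was expected to be very high. For the geometry, the forecaster pictured the vinyl carbon as a bridge between its old partner and its new one. The bond to the old partner should then be considerably stretched, and the bond to nitrogen should be fairly developed though longer than in the finished product. The forecaster argued that so costly a step should have a transition state that looks like the products, and it guessed a late one.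

The RGD1 data set reports no path followed from this saddle point at a DFT level; it assigned the saddle point to this reaction with a trained classifier. The saddle point and the energies are the set's: electronic energies at B3LYP-D3/TZVP in the gas phase, each side as the set optimised it, each molecule on its own. Ours, at B3LYP-D3(BJ)/def2-SVP on the set's geometries, are the bond orders (Wiberg, IAO basis) and the IAO charges.

The geometry of the four-membered ring comes before the energies. For the forming bond, the optimised saddle point has an N3-C2 distance of 1.55 Å at the transition state. The forecast of 1.65 Å for N3-C2 was 0.10 Å too long, which counts as a hit. The bond between the vinyl carbon and its old partner appears with a C6-C2 distance of 1.99 Å. On this second length, the forecast of 2.00 Å for C6-C2 was 0.01 Å too long, which counts as a hit. The third changing bond of the ring is the amide bond, for which the structure shows an N3-C5 distance of 1.62 Å.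

The bond orders say how far each bond has changed at the saddle point. In shares of the whole change, N3-C2 has made 72% of its change in bond order, and C6-C2 has made 50% of its change in bond order. For the amide bond, N3-C5 has made 40% of its change in bond order. On average the three forming and breaking bonds stand at 54% of their change in bond order. As to the position of the transition state, the blind forecast that the transition state would be late does not hold: the transition state is central.

The energies remain. Between the reactant and the two products the calculation finds a 36.8 kcal/mol reaction energy. The back reaction has a reverse barrier above the separate products that comes to 44.0 kcal/mol. In the forward direction the saddle point stands at an 80.8 kcal/mol barrier above the reactant. The blind forecast of 80.0 kcal/mol for the barrier was 0.8 kcal/mol too low, which counts as a hit.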